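`C[CH:4]1[O:2][CH:7](N)[NH:5]1`

Four atoms carry the whole change: O2, C4, N5 and C7, which in the reactant `C[CH:4]1[O:2][CH:7](N)[NH:5]1` are joined in that order into a cycle, O2 to C4, C4 to N5, N5 to C7 and C7 back to O2. C4 bears a methyl group and a hydrogen, C7 bears an amino group and a hydrogen, and N5 bears a hydrogen. The products are `C[CH:4]=[O:2]` and `[H]/[N:5]=[CH:7]/N`. Reading one drawing against the other shows what must happen. C4-N5 breaks, and C7-O2 breaks. These are the two opposite sides of the cycle, so the molecule parts into two fragments, one holding O2 and C4, the other holding N5 and C7. The two remaining sides stay. C4-O2 rises to a double bond and becomes the carbonyl group of the aldehyde. C7-N5 rises to a double bond and becomes the imine bond of the second fragment, with the amino group still attached to C7. No hydrogen changes its place, and no atom outside these four takes part. At the saddle point the reacting atoms form a ring of four atoms.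

The saddle point and the minima on both sides of it were optimised at B3LYP-D3(BJ)/def2-SVP in the gas phase; every other level named below is a single point on those structures. Two questions remain open. How high is the climb to the saddle point? By how much does that number move when the level is changed while the structures are kept? For what comes next a convention is needed: unless something else is named, an energy here is an electronic energy at B3LYP-D3(BJ)/def2-SVP in the gas phase, and a barrier is counted from the minimum at the reactant end of the path.

The barriers are taken one level after another. For this ring opening, keeping the structures of the saddle point and of the minima on both sides as B3LYP-D3(BJ)/def2-SVP gave them, the barrier in electronic energy above the minimum at the reactant end of the path in the gas phase is 32.7 kcal/mol at B3LYP-D3(BJ)/def2-SVP, 33.3 kcal/mol at B3LYP/def2-SVP and 38.1 kcal/mol at M06-2X/def2-TZVP.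

The reaction energies are a separate matter. At the level of the optimisation the calculation gives a reaction energy in electronic energy between the minima at the two ends of the path at B3LYP-D3(BJ)/def2-SVP in the gas phase that comes to -12.3 kcal/mol. With the dispersion term left out it gives a reaction energy in electronic energy between the minima at the two ends of the path at B3LYP/def2-SVP//B3LYP-D3(BJ)/def2-SVP in the gas phase that comes to -13.1 kcal/mol. The third level gives a reaction energy in electronic energy between the minima at the two ends of the path at M06-2X/def2-TZVP//B3LYP-D3(BJ)/def2-SVP in the gas phase that comes to -5.6 kcal/mol.

Now the shifts of the barrier against the level of the optimisation, in the same order. As for the dispersion term, at B3LYP-D3(BJ)/def2-SVP, in electronic energy, the D3(BJ) dispersion term moves the barrier, counted from the minimum at the reactant end of the path, by 0.6 kcal/mol, which counts as about the same. For the remaining level the calculation shows that going from B3LYP-D3(BJ)/def2-SVP to M06-2X/def2-TZVP//B3LYP-D3(BJ)/def2-SVP, in electronic energy in the gas phase, raises the barrier, counted from the minimum at the reactant end of the path, by 5.4 kcal/mol.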